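`FC(F)[CH2:1][OH:5].COC(=O)c1ccc([N:8]=[CH2:3])cc1`

I start with the groups. C1 carries a hydroxyl oxygen O5, the hydrogen H1 and a difluoromethyl group. C3 is a methylene end, doubly bound to N8. N8 sits on a benzene ring, and the ring bears a methyl ester group para to it.

Here is the reaction I am reading: `FC(F)[CH2:1][OH:5].COC(=O)c1ccc([N:8]=[CH2:3])cc1>>FC(F)[CH:1]=[O:5].COC(=O)c1ccc([NH:8][CH3:3])cc1`.

I follow the hydrogens. H1-C1 breaks and H1-C3 forms. O5-H5 breaks and H5-N8 forms. C1-O5 rises to a double bond. C3-N8 drops to a single bond.

As drawn, from left to right, this step is an uncatalysed transfer of two hydrogens from an alcohol to an imine.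

What would the structures lead one to expect? The forecaster reasoned that the difluoromethyl group would make H1 a poor donor. It reasoned that the ester group would make C3 a good acceptor. The forecaster judged that this acceptor would partly offset the poor donor. The forecaster thought that moving two hydrogens at once would be intrinsically demanding.

For the energy of the step, the forecaster reasoned that oxidising the alcohol would cost energy and that reducing the imine would release somewhat more. It expected the difluoromethyl group to destabilise the product aldehyde. It expected conjugation in the product aniline to count the other way. The balance should slightly favour the products.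

Now I need a convention. Unless the sentence names something else, read every energy as electronic energy at ωB97M-V/def2-TZVP on geometries from B3LYP-D3(BJ)/def2-SVP in the gas phase and every barrier as measured from the separated molecules.

I begin with a barrier of 28.4 kcal/mol above the separated molecules, in electronic energy at ωB97M-V/def2-TZVP//B3LYP-D3(BJ)/def2-SVP in the gas phase.

The blind forecast of 34.0 kcal/mol for the barrier in electronic energy above the separated molecules at ωB97M-V/def2-TZVP//B3LYP-D3(BJ)/def2-SVP in the gas phase turned out 5.6 kcal/mol too high.

Zero-point energy comes next, and I reach a barrier of 26.4 kcal/mol above the separated molecules, in electronic energy with zero-point energy at ωB97M-V/def2-TZVP//B3LYP-D3(BJ)/def2-SVP in the gas phase. Enthalpy gives a barrier of 25.8 kcal/mol above the separated molecules, in enthalpy at ωB97M-V/def2-TZVP//B3LYP-D3(BJ)/def2-SVP in the gas phase. Harmonic free energy gives a barrier of 38.9 kcal/mol above the separated molecules, in free energy (harmonic, 1 atm) at ωB97M-V/def2-TZVP//B3LYP-D3(BJ)/def2-SVP in the gas phase.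

The treatment of low modes after Grimme places each vibration's entropy between that of a harmonic oscillator and that of a free rotor, closer to the rotor the softer the vibration, while zero-point energy and enthalpy stay harmonic. With it I reach a barrier of 40.2 kcal/mol above the separated molecules, in free energy (low modes after Grimme, 1 atm) at ωB97M-V/def2-TZVP//B3LYP-D3(BJ)/def2-SVP in the gas phase.

Then I switch the standard state. The harmonic treatment gives a barrier of 37.0 kcal/mol above the separated molecules, in free energy (harmonic, 1 M) at ωB97M-V/def2-TZVP//B3LYP-D3(BJ)/def2-SVP in the gas phase. The low-mode treatment gives a barrier of 38.3 kcal/mol above the separated molecules, in free energy (low modes after Grimme, 1 M) at ωB97M-V/def2-TZVP//B3LYP-D3(BJ)/def2-SVP in the gas phase.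

Now I keep the structures and change the method. One set of structures, the saddle point and the minima on both sides as optimised at B3LYP-D3(BJ)/def2-SVP, gives a barrier in electronic energy above the separated molecules in the gas phase of 16.0 kcal/mol at B3LYP-D3(BJ)/def2-SVP, 18.6 kcal/mol at B3LYP-D3(BJ)/6-31G(d), 20.7 kcal/mol at PBE0-D3(BJ)/def2-TZVP, 26.5 kcal/mol at ωB97X-D/def2-TZVP and 28.4 kcal/mol at ωB97M-V/def2-TZVP.

I take each shift in turn. First, from B3LYP-D3(BJ)/def2-SVP to B3LYP-D3(BJ)/6-31G(d)//B3LYP-D3(BJ)/def2-SVP the barrier, counted from the separated molecules, rises by 2.6 kcal/mol; both barriers are in electronic energy in the gas phase. Next, from B3LYP-D3(BJ)/def2-SVP to PBE0-D3(BJ)/def2-TZVP//B3LYP-D3(BJ)/def2-SVP the barrier, counted from the separated molecules, rises by 4.7 kcal/mol; both barriers are in electronic energy in the gas phase. Finally, from B3LYP-D3(BJ)/def2-SVP to ωB97X-D/def2-TZVP//B3LYP-D3(BJ)/def2-SVP the barrier, counted from the separated molecules, rises by 10.5 kcal/mol; both barriers are in electronic energy in the gas phase.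

Where does the step lead? The path has a reaction energy that comes to -4.2 kcal/mol between the minima at the two ends of the path, in electronic energy at B3LYP-D3(BJ)/def2-SVP in the gas phase. It also has a reaction energy that comes to -3.4 kcal/mol between the minima at the two ends of the path, in electronic energy at ωB97M-V/def2-TZVP//B3LYP-D3(BJ)/def2-SVP in the gas phase. The step has a reaction energy that comes to -4.4 kcal/mol between the separate, relaxed molecules of the two sides, in electronic energy at ωB97M-V/def2-TZVP//B3LYP-D3(BJ)/def2-SVP in the gas phase.

The blind forecast of -3.0 kcal/mol for the reaction energy in electronic energy between the separate, relaxed molecules of the two sides at ωB97M-V/def2-TZVP//B3LYP-D3(BJ)/def2-SVP in the gas phase turned out 1.4 kcal/mol too high, which counts as a hit.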